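Start with the bonds, everyone: in `C[C:2]#[C:8][CH2:6][N@@+:5](C)(c1ccoc1)[O-:4]>>C[C:2](=[C:8]=[CH2:6])[O:4][N:5](C)c1ccoc1` you have to make C2-O4 and break C6-N5. Now read the two sides atom by atom. On the left, N5 carries the formal plus charge and O4 the formal minus; N5 also holds a methyl group and a five-membered ring containing oxygen, and C6 ties it to the alkyne carbons C8 and C2. On the right, both formal charges are gone, O4 stands between C2 and N5, and C6 is a methylene end. C8-C6 rises to a double bond. C2-C8 is drawn triple on the left and double on the right. The step drawn here, read from left to right, is a [2,3] shift of propargylamine N-oxides to O-allenyl hydroxylamines.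

What do you want to know about this step? How high is the pass between these two structures, and when somebody says "the barrier", which number do they mean? Here is the convention: what follows is electronic energy at ωB97M-V/def2-TZVP on geometries from B3LYP-D3(BJ)/def2-SVP in the gas phase, with each barrier counted from the reactant at its lowest located minimum, wherever nothing else is named.

How high, then? The saddle point stands at a barrier of 20.7 kcal/mol in electronic energy above the reactant at its lowest located minimum at ωB97M-V/def2-TZVP//B3LYP-D3(BJ)/def2-SVP in the gas phase.

Now change the kind of energy and keep the same saddle point. With zero-point energy in the count, you read a barrier of 18.9 kcal/mol in electronic energy with zero-point energy above the reactant at its lowest located minimum at ωB97M-V/def2-TZVP//B3LYP-D3(BJ)/def2-SVP in the gas phase. Enthalpy brings a barrier of 19.0 kcal/mol in enthalpy above the reactant at its lowest located minimum at ωB97M-V/def2-TZVP//B3LYP-D3(BJ)/def2-SVP in the gas phase. Go on to free energy, and the calculation has a barrier of 18.6 kcal/mol in free energy (harmonic, 1 atm) above the reactant at its lowest located minimum at ωB97M-V/def2-TZVP//B3LYP-D3(BJ)/def2-SVP in the gas phase. Treat the low modes differently, and you arrive at a barrier of 18.8 kcal/mol in free energy (low modes after Grimme, 1 atm) above the reactant at its lowest located minimum at ωB97M-V/def2-TZVP//B3LYP-D3(BJ)/def2-SVP in the gas phase.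

What is a standard state? For a free energy of dissolved species, it is the fixed reference concentration at which each species is taken to stand. Make that choice, and the harmonic free energy appears as a barrier of 18.6 kcal/mol in free energy (harmonic, 1 M) above the reactant at its lowest located minimum at ωB97M-V/def2-TZVP//B3LYP-D3(BJ)/def2-SVP in the gas phase. The low-mode treatment then has a barrier of 18.8 kcal/mol in free energy (low modes after Grimme, 1 M) above the reactant at its lowest located minimum at ωB97M-V/def2-TZVP//B3LYP-D3(BJ)/def2-SVP in the gas phase.

And at the level that produced the geometries? At B3LYP-D3(BJ)/def2-SVP in the gas phase, free energy (low modes after Grimme, 1 atm) in place of electronic energy lowers the barrier, counted from the reactant at its lowest located minimum, by 1.9 kcal/mol.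

Next, hold the geometries and change the level. The barrier in electronic energy above the reactant at its lowest located minimum in the gas phase, always with the saddle point and the minima on both sides as optimised at B3LYP-D3(BJ)/def2-SVP, comes to 12.3 kcal/mol at B3LYP-D3(BJ)/def2-SVP, 22.2 kcal/mol at M06-2X/6-311+G(d,p), 21.6 kcal/mol at M06-2X/6-31G(d) and 20.7 kcal/mol at ωB97M-V/def2-TZVP. How far does each of the two other functional settings move away from the geometry's own level? Set against B3LYP-D3(BJ)/def2-SVP, M06-2X/6-311+G(d,p)//B3LYP-D3(BJ)/def2-SVP raises the barrier, counted from the reactant at its lowest located minimum, by 9.9 kcal/mol; both barriers are in electronic energy in the gas phase. And the remaining pair? Set against B3LYP-D3(BJ)/def2-SVP, M06-2X/6-31G(d)//B3LYP-D3(BJ)/def2-SVP raises the barrier, counted from the reactant at its lowest located minimum, by 9.3 kcal/mol; both barriers are in electronic energy in the gas phase.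

Where does the step lead? The path has a reaction energy that comes to -25.0 kcal/mol in electronic energy between the minima at the two ends of the path at B3LYP-D3(BJ)/def2-SVP in the gas phase. The calculation reaches a reaction energy that comes to -18.4 kcal/mol in electronic energy between the minima at the two ends of the path at ωB97M-V/def2-TZVP//B3LYP-D3(BJ)/def2-SVP in the gas phase.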